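`CC(C)(C)/[CH:8]=[CH:3]/[CH2:6][N+:9](C)(C)[O-:5]`

C8-O5 has to form and C6-N9 has to break. C3-C6 rises to a double bond and C8-C3 drops to a single bond. In the reactant `CC(C)(C)/[CH:8]=[CH:3]/[CH2:6][N+:9](C)(C)[O-:5]`, O5 is bonded to N9 alone and carries the formal negative charge, N9 carries the formal positive charge and two methyl groups, and C8 bears a tert-butyl group. In the product `[CH2:6]=[CH:3][C@H:8]([O:5][N:9](C)C)C(C)(C)C`, O5 links N9 to C8, no formal charges remain, and C8 carries the vinyl group made of C3 and C6.

Before anyone quotes a height for the saddle point of this step, what has to be known? Which kind of energy is meant, counted from where, and by which method? Does the number move when one of these is changed?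

Energies are given in electronic energy at ωB97M-V/def2-TZVP//B3LYP-D3(BJ)/def2-SVP in the gas phase, unless something else is named, and a barrier is counted from the reactant at its lowest located minimum. On this convention, the calculation assigns the step a barrier of 20.6 kcal/mol in electronic energy above the reactant at its lowest located minimum at ωB97M-V/def2-TZVP//B3LYP-D3(BJ)/def2-SVP in the gas phase.

That figure is bare electronic energy, so what happens once vibrations enter? Zero-point energy is the vibrational energy that a molecule keeps even in its lowest vibrational state. With this term included, the step shows a barrier of 19.3 kcal/mol in electronic energy with zero-point energy above the reactant at its lowest located minimum at ωB97M-V/def2-TZVP//B3LYP-D3(BJ)/def2-SVP in the gas phase. Going from electronic energy to electronic energy with zero-point energy at B3LYP-D3(BJ)/def2-SVP in the gas phase lowers the barrier, counted from the reactant at its lowest located minimum, by 1.4 kcal/mol.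

Does enthalpy say something different? The step comes out with a barrier of 19.0 kcal/mol in enthalpy above the reactant at its lowest located minimum at ωB97M-V/def2-TZVP//B3LYP-D3(BJ)/def2-SVP in the gas phase. Going from electronic energy to enthalpy at B3LYP-D3(BJ)/def2-SVP in the gas phase lowers the barrier, counted from the reactant at its lowest located minimum, by 1.6 kcal/mol.

And free energy, the quantity often quoted as the barrier? Here the calculation arrives at a barrier of 20.1 kcal/mol in free energy (harmonic, 1 atm) above the reactant at its lowest located minimum at ωB97M-V/def2-TZVP//B3LYP-D3(BJ)/def2-SVP in the gas phase. Going from electronic energy to free energy (harmonic, 1 atm) at B3LYP-D3(BJ)/def2-SVP in the gas phase moves the barrier, counted from the reactant at its lowest located minimum, by 0.5 kcal/mol, which counts as about the same.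

Does the treatment of the low modes matter? Treating them after Grimme gives a barrier of 19.7 kcal/mol in free energy (low modes after Grimme, 1 atm) above the reactant at its lowest located minimum at ωB97M-V/def2-TZVP//B3LYP-D3(BJ)/def2-SVP in the gas phase. Going from electronic energy to free energy (low modes after Grimme, 1 atm) at B3LYP-D3(BJ)/def2-SVP in the gas phase moves the barrier, counted from the reactant at its lowest located minimum, by 0.9 kcal/mol, which counts as about the same.

One choice remains among the kinds of energy, the standard state. Changing it gives a barrier of 20.1 kcal/mol in free energy (harmonic, 1 M) above the reactant at its lowest located minimum at ωB97M-V/def2-TZVP//B3LYP-D3(BJ)/def2-SVP in the gas phase and a barrier of 19.7 kcal/mol in free energy (low modes after Grimme, 1 M) above the reactant at its lowest located minimum at ωB97M-V/def2-TZVP//B3LYP-D3(BJ)/def2-SVP in the gas phase.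

What happens to the height when the geometries stay and the method changes? On the geometries optimised at B3LYP-D3(BJ)/def2-SVP, the saddle point's and those of the minima on both sides, the barrier in electronic energy above the reactant at its lowest located minimum in the gas phase comes to 9.6 kcal/mol at B3LYP-D3(BJ)/def2-SVP, 12.7 kcal/mol at PBE0-D3(BJ)/def2-SVP, 20.0 kcal/mol at ωB97X-D/6-311+G(d,p) and 20.6 kcal/mol at ωB97M-V/def2-TZVP.

The remaining question is how far each of two other methods stands from the one that produced the geometries. In electronic energy in the gas phase, the change from B3LYP-D3(BJ)/def2-SVP to PBE0-D3(BJ)/def2-SVP//B3LYP-D3(BJ)/def2-SVP raises the barrier, counted from the reactant at its lowest located minimum, by 3.1 kcal/mol. For the second comparison, in electronic energy in the gas phase, the change from B3LYP-D3(BJ)/def2-SVP to ωB97X-D/6-311+G(d,p)//B3LYP-D3(BJ)/def2-SVP raises the barrier, counted from the reactant at its lowest located minimum, by 10.4 kcal/mol.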